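`COC(=O)[C:8]1=[C:1](c2cccc(Cl)c2)[CH2:2][S:9](=O)(=O)[CH2:3]1`

Notes to self, starting from the drawn reactant. S9 carries two doubly bonded oxygens, and its two carbon neighbours, C2 and C3, are methylene groups with two hydrogens each. C2 is attached to C1, which bears a phenyl ring with chlorine meta to the point of attachment. C3 is attached to C8, which bears a methyl ester group through its carbonyl carbon. C1 and C8 carry no hydrogen and are joined by the ring's one double bond. The ring is five-membered: S9, C2, C1, C8, C3. The whole step as drawn is `COC(=O)[C:8]1=[C:1](c2cccc(Cl)c2)[CH2:2][S:9](=O)(=O)[CH2:3]1>>COC(=O)[C:8]([C:1](c1cccc(Cl)c1)=[CH2:2])=[CH2:3].O=[S:9]=O`, with one molecule on the left and two on the right.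

The step drawn here, read from left to right, is a cheletropic loss of sulfur dioxide from a 3-sulfolene to a diene.

C2-S9 breaks and C3-S9 breaks, which leaves S9 bonded to its two oxygens alone, as `O=S=O`. On the carbon side, C2-C1 rises to a double bond, C8-C3 rises to a double bond, and C1-C8 drops to a single bond. What is new in `[CH2:3]=[C:8]([C:1](=[CH2:2])c1cccc(Cl)c1)C(=O)OC` is the open chain of four carbons: C2 and C3 are now terminal methylene ends with no bond to sulfur, and the single bond between C1 and C8 links two alkene units, one bearing the aryl group and one bearing the ester.

In this class one molecule passes through the saddle point; level, geometries and harmonic frequencies: B3LYP-D3(BJ)/def2-SVP, gas phase; both barriers count from the reactant at its lowest located minimum. At absolute zero the vibrations still hold energy, the zero-point energy; its change up to the saddle point corrects the electronic barrier. -2.1 kcal/mol: that is the correction of this step, whose barrier is 19.8 kcal/mol in electronic energy and 17.7 kcal/mol with zero-point energy. Four in five of 488 counted steps of the class show a correction from -2.2 kcal/mol to -1.7 kcal/mol, median -2.0 kcal/mol; this step's correction lies inside that range. An estimate for a further step of the class: its electronic barrier with 2.0 kcal/mol taken off, give or take 0.3 kcal/mol; at least four counted steps in five bear that out. Tried on this step: 19.8 kcal/mol with 2.0 kcal/mol taken off comes to 17.8 kcal/mol; the calculation gives 17.7 kcal/mol: 0.1 kcal/mol off, inside the margin. B3LYP-D3(BJ)/def2-SVP puts this step's electronic barrier too low: on the same geometries ωB97M-V/def2-TZVP gives 33.8 kcal/mol.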